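At the top of the climb, where do the two moving hydrogens stand between the ring and the alkene?

I write the step down before anything else: `C[C:10]1=[CH:3][CH:4]=[C:9](C(F)(F)F)[CH2:6][CH2:13]1.[CH2:12]=[CH2:11]>>C[c:10]1[cH:3][cH:4][c:9](C(F)(F)F)[cH:6][cH:13]1.[CH3:12][CH3:11]`.

The step drawn here, read from left to right, is a transfer of two hydrogens from a dihydroarene to an alkene, drawn as one step.

Partner A is `C[C:10]1=[CH:3][CH:4]=[C:9](C(F)(F)F)[CH2:6][CH2:13]1`, which bears H13, C3, C4, H6, C6, C9, C10 and C13, and partner B is `[CH2:12]=[CH2:11]`, which bears C11 and C12.

I read the structures. Partner A has a six-membered ring. C6 and C13 are neighbours, and each carries a hydrogen that has to leave. H6 sits on C6 and H13 sits on C13. Two bonds break: H6-C6 and C13-H13. Two bonds form: H6-C12 and H13-C11. C12-C11 drops to a single bond. The trifluoromethyl group stands on C9, next to C6. The methyl group stands on C10, next to C13.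

That leaves me with questions. Do the two hydrogens travel as a pair? Where between the two ends does the saddle point lie? Which partner gives up electrons? What does it cost to bend each partner? How high is the climb, and where does the step end?

I start with geometry. The optimised saddle point has lengths of 1.45 Å for H6-C12 and 1.46 Å for H13-C11 and 1.30 Å for H6-C6 and 1.31 Å for C13-H13 at the transition state. Going back to the reactant end, I find an H6-C6 distance of 1.10 Å at the reactant end of the path and a C13-H13 distance of 1.11 Å.

Distances alone leave me short of a measure of progress, and here the charges are IAO charges and the bond orders are of Wiberg's kind, in the IAO basis, at B3LYP-D3(BJ)/def2-SVP. The new bonds to hydrogen show H6-C12 with a bond order of 0.39 at the transition state and H13-C11 with a bond order of 0.39. The old ones show H6-C6 with a bond order of 0.54 and C13-H13 with a bond order of 0.54. I also check partner B, which holds C12-C11 with a bond order of 1.43. The ring has C6-C13 with a bond order of 1.14.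

Now the pair question. Along the path H13-C11 and H6-C12 change together, and along the path H6-C6 and C13-H13 change together. Along the path the bonds change in one stage.

Now the position. On average the four forming and breaking bonds stand at 41% of their change in bond order at the transition state. This is a central transition state.

Next, the electrons. Partner A has given up 0.08 e of charge at the transition state, and partner B has taken up 0.08 e of charge at the transition state.

I turn to energy, and unless something else is named, barriers are counted from the separated molecules and given in electronic energy, in the gas phase, at B3LYP-D3(BJ)/def2-TZVP//B3LYP-D3(BJ)/def2-SVP.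

What does the bending cost? Partner A needs 33.3 kcal/mol of electronic energy to distort partner A into its transition-state shape at B3LYP-D3(BJ)/def2-SVP in the gas phase. Partner B needs 10.6 kcal/mol of electronic energy to distort partner B into its transition-state shape at B3LYP-D3(BJ)/def2-SVP in the gas phase. Once bent, the pair meets with an electronic interaction energy of -21.3 kcal/mol between the two distorted partners at the transition state at B3LYP-D3(BJ)/def2-SVP in the gas phase.

How high is the climb? The calculation gives a barrier of 27.1 kcal/mol above the separated molecules, in electronic energy at B3LYP-D3(BJ)/def2-TZVP//B3LYP-D3(BJ)/def2-SVP in the gas phase.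

Where does the step end? It closes with a reaction energy of -38.3 kcal/mol between the separate, relaxed molecules of the two sides, in electronic energy at B3LYP-D3(BJ)/def2-TZVP//B3LYP-D3(BJ)/def2-SVP in the gas phase.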